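What happens to the atoms of this cation, and how far does the barrier of the step depend on the kind of calculation?

Let us start with the drawing: `C[C:2](C(=[OH+])[C:6](C)=[CH2:8])=[CH2:4]>>C[C+:2]1C(O)=[C:6](C)[CH2:8][CH2:4]1`. The step drawn here, read from left to right, is a Nazarov cyclisation.

The reactant `[CH2:4]=[C:2](C)C(=[OH+])[C:6](=[CH2:8])C` has a central carbon that bears the oxygen, and that oxygen carries a hydrogen and the formal positive charge. On one side of the central carbon stands C2, on the other side C6. Each of these two atoms bears a methyl group, and each is drawn with a double bond to a methylene end: C2 to C4, and C6 to C8. So the chain of C4, C2, the central carbon, C6 and C8 is symmetric as drawn, with a methyl group on each of the inner atoms and two hydrogens on each of the end atoms.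

Between the two structures, the two methylene ends become bonded: C4-C8 forms, the one new bond of the step. C4-C2 drops to a single bond. C6-C8 drops to a single bond. No hydrogen moves from one atom to another, and each methyl group stays on its carbon.

The product `C[C:6]1=C(O)[C+:2](C)[CH2:4][CH2:8]1` holds a new five-membered carbon ring. In it C2 bears its methyl group and the formal positive charge, C6 bears its methyl group and is drawn with a double bond to the central carbon, and that central carbon carries a neutral hydroxyl group. C4 and C8 are ring methylene groups.

Barriers from the reactant at its lowest located minimum, in electronic energy, in the gas phase, on geometries optimised at B3LYP-D3(BJ)/def2-SVP. This step's barrier is 12.1 kcal/mol at B3LYP/def2-SVP and 11.6 kcal/mol at B3LYP-D3(BJ)/def2-SVP: it moves by -0.5 kcal/mol. Eight of ten of the 133 steps of its class computed alike show a move between -2.2 kcal/mol and -0.6 kcal/mol, with a median of -1.4 kcal/mol: this step lies over the upper end of that span. Add the class's median to a barrier at B3LYP/def2-SVP: in eight of ten or more of these steps the sum lay within 0.8 kcal/mol of the barrier at B3LYP-D3(BJ)/def2-SVP; on a next step of the class allow for as much. For this step the sum is 10.7 kcal/mol and the barrier at B3LYP-D3(BJ)/def2-SVP 11.6 kcal/mol: 0.9 kcal/mol apart, outside the allowance; taken as it is, the barrier at B3LYP/def2-SVP misses that at B3LYP-D3(BJ)/def2-SVP by 0.5 kcal/mol; this step is one of the 133 steps counted.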